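The groups at the reacting atoms can be read off the reaction as drawn: `COC(=O)C[C:1]#[N+:3][S-:7].CC(C)(C)[C:8]#[CH:5]>>COC(=O)C[c:1]1[n:3][s:7][c:8](C(C)(C)C)[cH:5]1`.

What does the nitrile sulfide carry? In `COC(=O)C[C:1]#[N+:3][S-:7]`, C1 bears a methylene group, and that methylene group bears a methyl ester group, which places the ester carbonyl carbon one atom away from C1. On its other side C1 is triply bonded to N3, and N3 is bonded to S7. The nitrogen carries a formal positive charge and the sulfur a formal negative charge. S7 is the end of the chain and bears no further group.

What does the alkyne carry? In `CC(C)(C)[C:8]#[CH:5]`, C8 bears a tert-butyl group, a quaternary carbon with three methyl groups on it, and C5 bears a hydrogen. C5 and C8 are joined by the triple bond. One alkyne carbon therefore has a carbon substituent and the other has a hydrogen.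

The step drawn here, read from left to right, is a 1,3-dipolar cycloaddition of a nitrile sulfide to an alkyne.

Which bonds are new? Two bonds form, C1-C5 and S7-C8. The new bond C1-C5 joins the carbon that bears the methylene group to the alkyne carbon that bears the hydrogen. The new bond S7-C8 joins the sulfur end of the nitrile sulfide to the alkyne carbon that bears the tert-butyl group. Nothing leaves: every atom of the two reactants is found again in `COC(=O)Cc1cc(C(C)(C)C)sn1`.

What becomes of the two triple bonds? C1-N3 and C5-C8, each drawn triple in its reactant, are both still there in the product, drawn as bonds of the ring. The formal charges of the nitrile sulfide are gone from the drawing of the product.

Where do the groups end up? The product holds a five-membered ring with one nitrogen and one sulfur in it. Going round that ring, the atoms run C1, N3, S7, C8, C5 and back to C1. The methylene group with its ester stays on C1, between N3 and C5. The tert-butyl group stays on C8, between S7 and C5. C5 keeps its hydrogen and stands between the two carbons that bear the substituents.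

A bond's progress is the share made of its change in Wiberg bond order from end to end of the path; the energies, electronic, in the gas phase, at B3LYP-D3(BJ)/def2-SVP, count from the complex of the two partners. 14.6 kcal/mol up to the saddle point, -74.0 kcal/mol from end to end of the path. The saddle point has C1-C5 at 2.23 Å (bond order 0.25) and S7-C8 at 3.04 Å (bond order 0.17).

At the saddle point the two forming bonds have come 17% of their way on the mean; its class, 205 steps computed alike, has a median of 18%, with eight of ten from 16% to 20%: this step lies at the lower edge of that span, within a point of its end. These steps split at their median reaction energy, -75.4 kcal/mol: the more downhill half has its saddle points at a median of 17%, the other half at 19%: in this class the bonds have come less far at the saddle points of the more downhill steps; this step is of the less downhill half. Three classes computed alike, in the order of their median reaction energies, each with that median and with the median of how far the bonds have come at its saddle points: this step's class, 205 steps: -75.4 kcal/mol, 18%; a transfer of two hydrogens from an amine borane to an imine, 36 steps: -19.1 kcal/mol, 38%; a [2+2] cycloreversion of a beta-lactone to a ketene and a carbonyl compound, 143 steps: +25.4 kcal/mol, 62%. Within 2 points of the median of this step's class: there lie eight of ten or more of its steps, and so much a next step of the class has to allow for; less far the more downhill that next step is.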